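What caught the eye first was the five-membered ring with four nitrogens and one carbon: `C[Si](C)(C)C[n:2]1[n:8][n:7][c:3](C)[n:5]1>>C[Si](C)(C)C[N-:2][N+:5]#[C:3]C.[N:7]#[N:8]`. The step drawn here, read from left to right, is a loss of dinitrogen from a 2,5-disubstituted tetrazole to a nitrile imine. Walking round the ring from N2 one meets N8, N7, C3 and N5, and N5 is bonded back to N2. N2 carries the trimethylsilylmethyl group and C3 carries a methyl group. C3-N7 and N2-N8 break. N7 and N8 stay bonded to each other and leave as dinitrogen. N2, N5 and C3 remain as an open chain with N5 in the middle; the product is drawn with a triple bond from N5 to C3, a positive charge on N5 and a negative charge on N2.

The forecaster pictured the ring splitting in one motion. It reasoned, probably mistakenly, that the carbon-silicon bond next to N2 could ease the negative charge growing on that nitrogen; a bond so placed is chiefly a σ donor, which steadies positive charge instead. The forecaster thought the methyl group should slightly steady the nitrile end as the ring opened. It expected both breaking bonds to stretch clearly past their ring values. The forecaster expected N2-N8 to get slightly further on its way with the supposed help of the silyl group, and it thought some leftover conjugation would still assist C3-N7. The forecaster concluded that the transition state should sit centrally between the two ends. It reasoned that an aromatic ring giving up its stabilisation should cost a great deal. The forecaster assumed that a high-energy dipole on the product side should add to that cost. It expected the strong triple bonds to pay this back only later along the path.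

Now the two breaking bonds, one at a time. The path for C3-N7 begins with a C3-N7 distance of 1.36 Å at the reactant end of the path. It arrives at a C3-N7 distance of 1.83 Å at the transition state, and the forecast of 2.00 Å for C3-N7 is 0.17 Å longer than the calculated value. The other breaking bond starts from an N2-N8 distance of 1.32 Å at the reactant end of the path. The same climb brings it to an N2-N8 distance of 2.14 Å at the transition state, and the forecast of 1.90 Å for N2-N8 is 0.24 Å shorter than the calculated value. One motion carries the atoms over the top, and the optimised saddle point has a single imaginary frequency of 426i cm-1. Of the stretching of the two breaking bonds in the imaginary mode, C3-N7 makes up 83%.

Next comes the question of how far the bonds have travelled. By bond order is meant the Wiberg bond order in the IAO basis, by charge the IAO charge, at B3LYP-D3(BJ)/def2-SVP. The two breaking bonds stand at C3-N7 with a bond order of 0.51 at the transition state and N2-N8 with a bond order of 0.35. The bonds of the two fragments show C3-N5 with a bond order of 1.90 and N8-N7 with a bond order of 2.50. C3-N7 has made 63% of its change in bond order, and N2-N8 has made 74% of its change in bond order. The two breaking bonds have made 69% of their change in bond order on average. Along the path the bonds change in one stage. The blind forecast that the transition state would be central does not hold: the transition state is late.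

That leaves the energy of the step. What follows is electronic energy at ωB97M-V/def2-TZVP on geometries from B3LYP-D3(BJ)/def2-SVP in the gas phase wherever nothing else is named, with each barrier counted from the reactant at its lowest located minimum. Across the whole step the calculation gives a reaction energy in electronic energy between the separate, relaxed molecules of the two sides at ωB97M-V/def2-TZVP//B3LYP-D3(BJ)/def2-SVP in the gas phase that comes to 29.7 kcal/mol. To get over the saddle point, the tetrazole has to clear a barrier in electronic energy above the reactant at its lowest located minimum at ωB97M-V/def2-TZVP//B3LYP-D3(BJ)/def2-SVP in the gas phase that comes to 52.2 kcal/mol. The blind forecast of 40.0 kcal/mol for the barrier in electronic energy above the reactant at its lowest located minimum at ωB97M-V/def2-TZVP//B3LYP-D3(BJ)/def2-SVP in the gas phase lies 12.2 kcal/mol under the calculated value.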